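`N#C[C:9]1=[CH:8]C[CH:5]=[CH:3]1.FC(F)(F)[CH:1]=[O:4]`

Let us start with what stays fixed in both reactions. The aldehyde `[O:4]=[CH:1]C(F)(F)F` is the same each time, and it meets a cyclopentadiene whose ring carbons carry the same labels. Two bonds form: C5-C1 is a new bond between carbons, and C8-O4 is a new bond from carbon to oxygen. The reacting atoms make a ring of six atoms at the transition state, endo in both members. The whole change for the cyano member reads `N#C[C:9]1=[CH:8]C[CH:5]=[CH:3]1.FC(F)(F)[CH:1]=[O:4]>>N#C[C:9]1=[CH:3][C@H:5]2C[C@@H:8]1[O:4][C@H:1]2C(F)(F)F`.

What is changed? Only the group on C9. One diene is `N#C[C:9]1=[CH:8]C[CH:5]=[CH:3]1` with a cyano group there, the other is `C[C:9]1=[CH:8]C[CH:5]=[CH:3]1` with a methyl group. Where does C9 sit? It takes no new bond itself. It is joined directly to C8, the carbon that bonds to O4, and to C3. C5 lies one atom further round the ring, beyond C3.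

You can now put the questions. What does the swap do to the barrier? Which of the two new bonds feels it at the transition state, and in which direction?

Before any energy, the convention: the level is ωB97M-V/def2-TZVP//B3LYP-D3(BJ)/def2-SVP in the gas phase and the energies are given in electronic energy, unless something else is named; a barrier is counted from the separated molecules. For the two members the calculation finds that from the methyl member to the cyano member the barrier in electronic energy above the separated molecules at ωB97M-V/def2-TZVP//B3LYP-D3(BJ)/def2-SVP in the gas phase goes up by 3.1 kcal/mol, from 10.0 kcal/mol to 13.1 kcal/mol.

Now to the transition states. The group is next to C8. The bond to ask about is C8-O4. In the optimised structures, C8-O4 at the transition state of the cyano member, 2.07 Å, is shorter than that bond at the transition state of the methyl member, 2.17 Å. Next comes the bond at the other end of the diene, C5-C1, and there C5-C1 at the transition state of the methyl member, 1.95 Å, is shorter than that bond at the transition state of the cyano member, 2.00 Å.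

How far have the bonds come? One definition is needed: by bond order is meant the Wiberg bond order in the IAO basis, at B3LYP-D3(BJ)/def2-SVP. With that in hand, the mean share of their change in bond order that the two forming bonds have made at the transition state of the methyl member, 41%, and that at the transition state of the cyano member, 42%, are about the same, and the transition state is central in both members. How evenly do the changes run? By the computed measure, the synchronicity at the transition state of the cyano member, 0.84, is larger than that at the transition state of the methyl member, 0.74. Within one of the two structures a ranking of the new bonds is available: at the transition state of the methyl member, C8-O4 is less advanced than C5-C1.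

Where does the step end? For the products, the reaction energy in electronic energy between the separate, relaxed molecules of the two sides at ωB97M-V/def2-TZVP//B3LYP-D3(BJ)/def2-SVP in the gas phase for the methyl member, -21.2 kcal/mol, is lower than that for the cyano member, -19.0 kcal/mol.

And the C8-O4 distance at the transition state, how does it go with the barrier?

In this pair the lower barrier in electronic energy above the separated molecules at ωB97M-V/def2-TZVP//B3LYP-D3(BJ)/def2-SVP in the gas phase goes with the longer C8-O4 distance at the transition state.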